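Which atoms of these two molecules join up in this step, and how high is the barrier to it?

Start with the drawing and read the groups off it: `CCC(=O)[N-:3][N+:4](C)=[CH2:6].Br[C:9]#[CH:2]>>CCC(=O)[N:3]1[N:4](C)[CH2:6][C:9](Br)=[CH:2]1`. The step drawn here, read from left to right, is a 1,3-dipolar cycloaddition of an azomethine imine to an alkyne.

Take the left-hand molecule, `[CH2:6]=[N+:4](C)[N-:3]C(=O)CC`, along its chain of three atoms: N3, N4, C6. N3 carries the formal negative charge and one substituent, a propanoyl group. The carbonyl carbon of that group sits directly on N3, with an ethyl group beyond it, and N3 bears no hydrogen. N4, in the middle of the chain, carries the formal positive charge and a methyl group. It is joined to N3 by a single bond and to C6 by a double bond. C6 is a methylene end, with two hydrogens and no other substituent. The two charges stand on neighbouring atoms, and the molecule as a whole is neutral.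

Now the other molecule, `[CH:2]#[C:9]Br`. It has two carbon atoms, C9 and C2, joined by a triple bond. C9 carries the bromine atom and C2 carries one hydrogen, which gives the alkyne two different ends.

The two ends of the chain, N3 and C6, are the atoms that meet the alkyne, while N4 gains no new partner. Two bonds form. C6-C9 is a new bond, from the methylene end to the carbon with the bromine. N3-C2 is a new bond, from the nitrogen with the propanoyl group to the carbon with the hydrogen. In the same step, C6-N4 drops to a single bond and C9-C2 drops to a double bond. Nothing leaves.

The product is a neutral ring of five atoms with its two nitrogens adjacent: N3 now bears the propanoyl group, N4 the methyl group, and the ring double bond carries bromine at C9 and hydrogen at C2.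

In this class two molecules meet at the saddle point; level, geometries and harmonic frequencies: B3LYP-D3(BJ)/def2-SVP; ideal gases, 298.15 K, 1 atm each; barriers count from the separated molecules. The Gibbs free energy of activation is the electronic barrier plus the changes in zero-point energy and thermal enthalpy, plus the entropy term, which is minus the temperature times the change in entropy. 7.0 kcal/mol in electronic energy, 19.1 kcal/mol in free energy: a correction of +12.1 kcal/mol. Two molecules become one unit at the saddle point, so free motion turns into vibration: the entropy term alone comes to +11.7 kcal/mol. 54 reactions counted for the class: a median correction of +13.2 kcal/mol, four in five between +11.7 kcal/mol and +15.0 kcal/mol; here it lies inside that range. Among these reactions a correction of +13.2 kcal/mol brought the electronic barrier to the one in free energy, within a margin of 1.8 kcal/mol, in at least four cases in five. Here: 20.2 kcal/mol by the sum, 19.1 kcal/mol by the calculation: 1.1 kcal/mol apart, inside the margin.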